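`N#C[C:7]#[N+:8][O-:3].COC(=O)[CH:2]=[C:5](C)C>>COC(=O)[C@@H:2]1[C:7](C#N)=[N:8][O:3][C:5]1(C)C`

`N#C[C:7]#[N+:8][O-:3].C[C:5](C)=[CH:2]Cl>>C[C:5]1(C)[O:3][N:8]=[C:7](C#N)[C@H:2]1Cl`

The pair shown is made of two reactions of a single class: from left to right as drawn, a 1,3-dipolar cycloaddition of a nitrile oxide to an alkene each time.

The single change from one drawing to the other is the group on C2: a methoxycarbonyl group in the methoxycarbonyl member, a chlorine atom in the chloro member. Each left-hand side holds two molecules. One is the nitrile oxide, common to both members, with its atoms in the order C7, N8, O3, a cyano group on C7, a formal positive charge on N8 and a formal negative charge on O3. The other is an alkene with the double bond C2-C5, which has two methyl groups on C5 and, on C2, a hydrogen and the changed group. Each right-hand side holds one molecule, a five-membered ring of C2, C7, N8, O3 and C5. Two new bonds close that ring: C7-C2 and O3-C5. The C2-C5 bond drops to a single bond, the triple bond C7-N8 is now a double bond, and the formal charges on N8 and O3 are gone. The changed group sits directly on C2, an atom whose bonds change, on both sides of the reaction. The methoxycarbonyl group is attached there through its carbonyl carbon.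

A reaction energy is, for both members, the difference between the separate, relaxed molecules of the two sides, left-hand side subtracted from right-hand side; structures are not part of the comparison: reactants and products are those optimised at B3LYP-D3(BJ)/def2-SVP for both levels; a difference of 1.0 kcal/mol or less is too close to call; above that, the lower reaction energy is the more negative or less positive one; the reaction energies compared are electronic ones, for the gas phase.

Taken at B3LYP-D3(BJ)/def2-SVP, the reaction energy is -40.4 kcal/mol in the methoxycarbonyl member's case and -42.4 kcal/mol in the chloro member's; the chloro member's reaction energy is the lower of the two, by 2.0 kcal/mol.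

At B3LYP-D3(BJ)/def2-TZVP, -36.9 kcal/mol is computed as the reaction energy of the methoxycarbonyl member, -38.8 kcal/mol as that of the chloro member, so that the chloro member lies 1.9 kcal/mol lower.

The difference, the chloro member's reaction energy less the methoxycarbonyl member's, is what a formal exchange would cost or give: the chloro member's reaction forwards together with the methoxycarbonyl member's backwards.

From B3LYP-D3(BJ)/def2-SVP to B3LYP-D3(BJ)/def2-TZVP, +3.5 kcal/mol is the shift of the methoxycarbonyl member's reaction energy and +3.6 kcal/mol that of the chloro member's; that takes the difference from -2.0 kcal/mol to -1.9 kcal/mol: a change of 0.1 kcal/mol.

Within the class (865 counted pairs from 961 reactions), this change of level shifts a reaction energy by 4.4 kcal/mol and the difference within a pair by 0.5 kcal/mol, median sizes; in eight pairs out of ten the difference changes by at most 0.9 kcal/mol; of 624 pairs with a lower member at B3LYP-D3(BJ)/def2-SVP, that member is still the lower at B3LYP-D3(BJ)/def2-TZVP in 541, the other one in none, and the call is too close in 83; this pair was itself counted.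

For a pair of the class that was not counted, estimate the difference at B3LYP-D3(BJ)/def2-TZVP by the one at B3LYP-D3(BJ)/def2-SVP; eight times out of ten the two lie within 0.9 kcal/mol; of the 624 ranked pairs the ranking survives in 541; single reaction energies are shifted at least twice as much, 4.4 kcal/mol against 0.5 kcal/mol in the median; what is measured is the change of level, not the error of either level.

For this pair the rule is off by 0.1 kcal/mol, a miss within the 0.9 kcal/mol that covers eight pairs in ten; and the chloro member keeps the lower reaction energy from B3LYP-D3(BJ)/def2-SVP to B3LYP-D3(BJ)/def2-TZVP.

How often such an estimate holds was counted on some computed cases of the class; for further cases it may hold less often.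

On the same geometries the more reliable ωB97M-V/def2-TZVP gives reaction energies of -51.5 kcal/mol for the methoxycarbonyl member and -52.4 kcal/mol for the chloro member. By those values the two reaction energies are too close to rank.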